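In `CCC[N:1](C)C` the nitrogen N1 carries two methyl groups and a propyl group, and it has no hydrogen. In `C[CH:4](C)[F:5]` the carbon C4 carries two methyl groups, one hydrogen and the fluorine F5. The reaction as drawn is `CCC[N:1](C)C.C[CH:4](C)[F:5]>>CCC[N+:1](C)(C)[CH:4](C)C.[F-:5]`. The new bond N1-C4 forms and C4-F5 breaks. Two neutral molecules go in, and a cation with four carbon groups on N1 comes out beside a free fluoride anion. As drawn, from left to right, this step is a Menshutkin reaction (an amine with an alkyl halide).

The forecaster reasoned that fluoride was a very poor leaving group because the carbon-fluorine bond was strong and the fluorine held its electrons tightly. It reasoned that the two methyl groups on C4 would obstruct the approach of N1 and raise the transition state. The forecaster thought that the three groups on N1 would add to that obstruction. It argued that the continuum should stabilise the developing charges, yet the charge on an atom as small as fluorine should be captured only in part. The forecaster concluded that the barrier would be hard to cross. The forecaster reasoned that the new carbon-nitrogen bond would be weaker than the carbon-fluorine bond it replaced. Even with strong stabilisation of the ions by the continuum, a free fluoride and a quaternary cation formed from two neutral species should lie uphill of the starting molecules.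

Giving a figure for the barrier takes a convention, and here the level is ωB97M-V/def2-TZVP//B3LYP-D3(BJ)/ma-def2-SVP (with p functions on hydrogen) in a conductor-like polarizable continuum model of acetonitrile and the energies are given in electronic energy, unless something else is named; a barrier is counted from the separated molecules; the geometries were optimised in that medium too. For this step the calculation gives a barrier of 30.4 kcal/mol in electronic energy above the separated molecules at ωB97M-V/def2-TZVP//B3LYP-D3(BJ)/ma-def2-SVP (with p functions on hydrogen) in a conductor-like polarizable continuum model of acetonitrile. The blind forecast of 37.0 kcal/mol for the barrier in electronic energy above the separated molecules at ωB97M-V/def2-TZVP//B3LYP-D3(BJ)/ma-def2-SVP (with p functions on hydrogen) in a conductor-like polarizable continuum model of acetonitrile came out 6.6 kcal/mol too high.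

The same saddle point can be counted from a second starting point. From there the calculation yields a barrier of 32.1 kcal/mol in electronic energy above the complex of the two partners at ωB97M-V/def2-TZVP//B3LYP-D3(BJ)/ma-def2-SVP (with p functions on hydrogen) in a conductor-like polarizable continuum model of acetonitrile. The distance between the two zeros can also be stated at the level of the geometries. Counted from the complex of the two partners the barrier in electronic energy at B3LYP-D3(BJ)/ma-def2-SVP (with p functions on hydrogen) in a conductor-like polarizable continuum model of acetonitrile is 2.5 kcal/mol higher than counted from the separated molecules. The depth of the complex is no sharp number here: in a double-zeta basis close partners borrow each other's basis functions, and that lowers both the complex and the transition state by a few kcal/mol against the separated molecules.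

The level of theory is the next thing to vary. With the saddle point and the minima on both sides kept as optimised at B3LYP-D3(BJ)/ma-def2-SVP (with p functions on hydrogen), the barrier in electronic energy above the separated molecules in a conductor-like polarizable continuum model of acetonitrile comes to 21.8 kcal/mol at B3LYP-D3(BJ)/ma-def2-SVP (with p functions on hydrogen), 32.6 kcal/mol at M06-2X/def2-TZVP, 30.0 kcal/mol at ωB97X-D/def2-TZVP and 30.4 kcal/mol at ωB97M-V/def2-TZVP.

The medium comes last among the settings of the barrier. Going from the gas phase to a conductor-like polarizable continuum model of acetonitrile at B3LYP-D3(BJ)/ma-def2-SVP (with p functions on hydrogen), both on the geometries optimised in a conductor-like polarizable continuum model of acetonitrile, in electronic energy, lowers the barrier, counted from the separated molecules, by 15.2 kcal/mol. For a second medium, going from the gas phase to a conductor-like polarizable continuum model of dichloromethane at B3LYP-D3(BJ)/ma-def2-SVP (with p functions on hydrogen), both on the geometries optimised in a conductor-like polarizable continuum model of acetonitrile, in electronic energy, lowers the barrier, counted from the separated molecules, by 13.6 kcal/mol. For a third, going from the gas phase to a conductor-like polarizable continuum model of water at B3LYP-D3(BJ)/ma-def2-SVP (with p functions on hydrogen), both on the geometries optimised in a conductor-like polarizable continuum model of acetonitrile, in electronic energy, lowers the barrier, counted from the separated molecules, by 15.6 kcal/mol.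

What remains is where the step leads. The path has a reaction energy in electronic energy between the minima at the two ends of the path at ωB97M-V/def2-TZVP//B3LYP-D3(BJ)/ma-def2-SVP (with p functions on hydrogen) in a conductor-like polarizable continuum model of acetonitrile that comes to 1.2 kcal/mol. The same path has a reaction energy in electronic energy between the minima at the two ends of the path at B3LYP-D3(BJ)/ma-def2-SVP (with p functions on hydrogen) in a conductor-like polarizable continuum model of acetonitrile that comes to -4.5 kcal/mol. The two sides have a reaction energy in electronic energy between the separate, relaxed molecules of the two sides at ωB97M-V/def2-TZVP//B3LYP-D3(BJ)/ma-def2-SVP (with p functions on hydrogen) in a conductor-like polarizable continuum model of acetonitrile that comes to 10.0 kcal/mol. The blind forecast of 8.0 kcal/mol for the reaction energy in electronic energy between the separate, relaxed molecules of the two sides at ωB97M-V/def2-TZVP//B3LYP-D3(BJ)/ma-def2-SVP (with p functions on hydrogen) in a conductor-like polarizable continuum model of acetonitrile came out 2.0 kcal/mol too low, which counts as a hit. The def2-TZVP basis has no diffuse functions, and so puts the fluoride ion too high in energy. B3LYP-D3(BJ)/ma-def2-SVP has them, and is the better guide here: it gives this step an electronic reaction energy of -4.5 kcal/mol between the two ends of the path, which is downhill, not uphill.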